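`C[C:3]#[CH:2].COC(OC)[S:7][OH:6]`

The bonds to be made are C2-H6 and C3-S7, and the bond to be broken is O6-H6, in `C[C:3]#[CH:2].COC(OC)[S:7][OH:6]>>COC(OC)[S@@:7]([C:3](C)=[CH2:2])=[O:6]`. As drawn, from left to right, this step is a syn addition of a sulfenic acid to an alkyne over five centres, giving the vinyl sulfoxide. The alkyne `[CH:2]#[C:3]C` is propyne: C2 is its terminal carbon and bears one hydrogen, while C3 is its internal carbon and bears the methyl group. The sulfenic acid `COC(OC)[S:7][OH:6]` has S7 bonded to the hydroxyl oxygen O6, which bears H6, and to the carbon of a dimethoxymethyl group. H6 leaves O6 for C2, and S7 attaches to C3. The link between C2 and C3, drawn triple in the alkyne, is drawn double in `[CH2:2]=[C:3](C)[S@@:7](=[O:6])C(OC)OC`. In that vinyl sulfoxide C2 is a methylene end carrying the former H6 beside its own hydrogen, C3 carries the methyl group and S7, and S7 carries the dimethoxymethyl group and O6, now drawn doubly bonded, as a stereocentre of defined configuration. The geometries come from B3LYP-D3(BJ)/def2-SVP; the barriers, electronic energies in the gas phase, count from the separated molecules. At M06-2X/def2-TZVP this step's barrier is 16.1 kcal/mol, at ωB97M-V/def2-TZVP 15.6 kcal/mol: a move by -0.5 kcal/mol. In its class 338 steps are computed alike, median move -0.6 kcal/mol; eight of ten moves range from -1.1 kcal/mol to -0.3 kcal/mol: this step lies inside that span. The barrier at ωB97M-V/def2-TZVP of a next step computed alike is estimated by its barrier at M06-2X/def2-TZVP with the class's median added, give or take 0.5 kcal/mol: it held in eight of ten or more of these steps. The bare distance between this step's two barriers is 0.5 kcal/mol; the sum with the median is 15.5 kcal/mol, 0.1 kcal/mol the distance left: within the allowance. This step belongs to the 338 steps counted.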